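`C[C:1]([CH:6]=[CH2:9])=[CH2:8].O=C[C:2](Br)=[CH2:4]`

On seeing the structures, the forecaster thought of a ring closure in which the two new bonds would not be made to the same extent. What is drawn is simple enough. A four-carbon chain of two double bonds, with a methyl group on C1, meets a double bond whose carbon C2 carries both a bromine and an aldehyde group, while C4 is a plain methylene end. To name the two molecules, partner A is `[CH2:9]=[CH:6][C:1](=[CH2:8])C`, which bears C1, C6, C8 and C9, and partner B is `[CH2:4]=[C:2](Br)C=O`, which bears C2 and C4. C9-C4 forms and C8-C2 forms, which closes a six-membered ring in the product. Within partner A, C6-C1 rises to a double bond. C9-C6 drops to a single bond, C1-C8 drops to a single bond, and C4-C2 drops to a single bond.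

The forecaster reasoned that C4 would be the end of the double bond that best takes up electron density from the other molecule. It reasoned that nothing stands in the way at C4, so the bond to C4 should be the more advanced of the two. The forecaster argued that C2 would be harder to reach, because it carries the bromine and the aldehyde group. It therefore expected a clearly greater distance for the bond to C2 than for the bond to C4.

On the barrier, the forecaster thought that bromine and the aldehyde group would keep the electronic cost down. It expected the methyl group to help only slightly, and it reasoned that this pairing of the ends should bring no great benefit. The forecaster assumed that bringing two free molecules into one would add a cost in free energy. The forecaster judged that the reaction should release a good deal of energy, so it expected a transition state reached with only partial bond making.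

Now to the optimised saddle point, where the reacting atoms form a ring of six atoms in an endo arrangement, with the aldehyde carbonyl group s-cis to the C4-C2 double bond. The geometry there has C9-C4 measuring 2.00 Å at the transition state. On that distance, the forecast of 2.12 Å for C9-C4 came out 0.12 Å too long, which counts as a hit. The other contact appears as C8-C2 measuring 2.70 Å. The forecast of 2.55 Å for C8-C2 came out 0.15 Å too short, which counts as a hit.

Lengths are one view of how far the bonds have come, and bond orders are another. For what comes next, bond orders are Wiberg bond orders in the IAO basis, at B3LYP-D3(BJ)/def2-SVP. In these terms C9-C4 stands at 49% of its change in bond order at the transition state, and C8-C2 stands at 16% of its change in bond order. Over the pair, the two forming bonds have made 33% of their change in bond order on average. As to where the saddle point lies on the way from the two molecules to the ring, the blind forecast that the transition state would be early holds: the transition state is early.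

What remains is the height of the climb. A word on conventions: barriers are counted from the separated molecules; unless something else is named they are given in free energy (harmonic, 1 M), in the gas phase, at B3LYP-D3(BJ)/def2-TZVP//B3LYP-D3(BJ)/def2-SVP. The calculation arrives at a 23.8 kcal/mol barrier in free energy (harmonic, 1 M) above the separated molecules at B3LYP-D3(BJ)/def2-TZVP//B3LYP-D3(BJ)/def2-SVP in the gas phase. Regarding this height, the blind forecast of 22.0 kcal/mol for the barrier in free energy (harmonic, 1 M) above the separated molecules at B3LYP-D3(BJ)/def2-TZVP//B3LYP-D3(BJ)/def2-SVP in the gas phase came out 1.8 kcal/mol too low, which counts as a hit.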